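In `Br[c:4]1[cH:8][cH:5]o[cH:2]1` the ring oxygen is flanked by C2 and C5, each bearing a hydrogen, and the bromine sits on C4, next to C2; C8, between C4 and C5, carries only hydrogen. The partner `CC(=O)[C:3](C)=[CH2:7]` has a carbon-carbon double bond whose inner carbon, C3, holds both a methyl group and the acetyl group, while C7 is an unsubstituted methylene end. The two ends of each partner are therefore unlike.

The product `CC(=O)[C@:3]1(C)[C@H:5]2O[C@H:2]([C:4](Br)=[CH:8]2)[CH2:7]1` shows how the ends are paired. C5-C3 forms and C2-C7 forms, so the methylene end is joined to the furan carbon beside the bromine-bearing C4, and the substituted C3 is joined to C5. Inside the former furan, C5-C8 drops to a single bond and C4-C2 drops to a single bond, whereas C8-C4 rises to a double bond that keeps the bromine on C4. C3-C7 drops to a single bond. The oxygen remains attached to C2 and C5 and becomes a bridge in the bicyclic product; C3 becomes a quaternary stereocentre.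

At the saddle point the reacting atoms form a ring of six atoms, with an endo arrangement and the enone s-cis. This saddle point and the minima on both sides were optimised at B3LYP-D3(BJ)/def2-SVP in the gas phase; all remaining levels are single points on those structures. How high is the barrier at the geometry's own level, and how does the number depend on the level at which it is evaluated? How is the reaction energy affected?

A convention comes before any energy: barriers are counted from the separated molecules; unless something else is named they are given in electronic energy, in the gas phase, at B3LYP-D3(BJ)/def2-SVP. For the climb to the saddle point the calculation gives a 13.7 kcal/mol barrier in electronic energy above the separated molecules at B3LYP-D3(BJ)/def2-SVP in the gas phase. The two sides of the step are separated by a reaction energy in electronic energy between the separate, relaxed molecules of the two sides at B3LYP-D3(BJ)/def2-SVP in the gas phase that comes to -9.9 kcal/mol.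

The single points on these structures are now taken one after another. The next evaluation yields a 24.2 kcal/mol barrier in electronic energy above the separated molecules at B3LYP/def2-SVP//B3LYP-D3(BJ)/def2-SVP in the gas phase. Stated as a difference, at B3LYP-D3(BJ)/def2-SVP, in electronic energy, the D3(BJ) dispersion term lowers the barrier, counted from the separated molecules, by 10.5 kcal/mol. The same evaluation comes with a reaction energy in electronic energy between the separate, relaxed molecules of the two sides at B3LYP/def2-SVP//B3LYP-D3(BJ)/def2-SVP in the gas phase that comes to -0.1 kcal/mol.

Two further single points remain, and each is set beside the geometry's own result. The first of them leads to a 13.2 kcal/mol barrier in electronic energy above the separated molecules at B3LYP-D3(BJ)/6-31G(d)//B3LYP-D3(BJ)/def2-SVP in the gas phase, and going from B3LYP-D3(BJ)/def2-SVP to B3LYP-D3(BJ)/6-31G(d)//B3LYP-D3(BJ)/def2-SVP, in electronic energy in the gas phase, moves the barrier, counted from the separated molecules, by 0.5 kcal/mol, which counts as about the same. Its counterpart for the whole step is a reaction energy in electronic energy between the separate, relaxed molecules of the two sides at B3LYP-D3(BJ)/6-31G(d)//B3LYP-D3(BJ)/def2-SVP in the gas phase that comes to -11.9 kcal/mol.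

For the remaining single point the computed result is a 17.8 kcal/mol barrier in electronic energy above the separated molecules at B3LYP-D3(BJ)/def2-TZVP//B3LYP-D3(BJ)/def2-SVP in the gas phase. Here going from B3LYP-D3(BJ)/def2-SVP to B3LYP-D3(BJ)/def2-TZVP//B3LYP-D3(BJ)/def2-SVP, in electronic energy in the gas phase, raises the barrier, counted from the separated molecules, by 4.1 kcal/mol. The accompanying value for the step is a reaction energy in electronic energy between the separate, relaxed molecules of the two sides at B3LYP-D3(BJ)/def2-TZVP//B3LYP-D3(BJ)/def2-SVP in the gas phase that comes to -5.3 kcal/mol. Outside that comparison, ωB97M-V/def2-TZVP, which benchmarks usually find more accurate, gives this step a barrier of 19.2 kcal/mol and a reaction energy of -14.8 kcal/mol on the same geometries.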